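On seeing the structures, the forecaster thought of a ring closure. You can check the drawing yourself. The reactant is `[N:7](/[CH:3]=[CH2:2])=[NH+:5]/[CH2-:4]`, an open chain. The methylene carbon C4 carries a formal negative charge and its neighbour N5 a formal positive one. N5 is doubly bonded to N7, and N7 carries a vinyl group made of C3 and C2. The product is `[N:7]1=[CH:3][CH2:2][CH2:4][NH:5]1`, a ring of five atoms with no formal charges left. What has to happen between the two drawings? C4-C2 forms, and no bond is drawn as breaking.

How did the reasoning go on from there? The forecaster pictured the five atoms of the chain as one array of pi electrons that would close on itself. It reasoned that the step should release a great deal of energy, since the product would have shed the separated charges of the reactant. The forecaster argued that such a closure should meet a low barrier. It thought the charged methylene would be a high-energy nucleophile, and it thought the terminal alkene carbon would be made receptive through its link to the cationic nitrogen, but it probably had the polarity backwards: C4 is the electrophilic end of this azomethine imine, and the vinyl group sits on the nucleophilic end, N7. In the forecaster's view the main cost would be the twisting of the open chain until the two end carbons could overlap. The new bond was expected to be still long at the top of the barrier, and the transition state was expected to be early.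

Now to the calculation, and you should take the geometry of the saddle point as your starting question. The reacting atoms form a ring of five atoms there, and the structure has a single imaginary frequency of 462i cm-1. How wide is the gap between the two end carbons? The optimised structure shows C4-C2 measuring 2.40 Å at the transition state, against C4-C2 measuring 1.54 Å at the product end of the path. On that distance, the blind forecast of 2.25 Å for C4-C2 at the transition state came out 0.15 Å too short, which counts as a hit.

A length is one gauge of a bond, and you can ask the electrons as well. A word on definitions: the bond orders are of Wiberg's kind, in the IAO basis and the charges are IAO charges, at B3LYP-D3(BJ)/def2-SVP. The saddle point has C4-C2 with a bond order of 0.46 at the transition state, and C4-C2 has covered 35% of the way to its product bond order. Around the rest of the ring you find C4-N5 with a bond order of 1.32, C2-C3 with a bond order of 1.43 and C3-N7 with a bond order of 1.52, while N5-N7 drops from a double to a single bond between the drawings. Do these changes come in separate phases? In the calculation, along the path the bonds change in one stage. And the charges on the two carbons that meet? C4 goes from a charge of -0.29 e on C4 at the reactant end of the path to a charge of -0.25 e on C4 at the transition state. C2 goes from a charge of -0.38 e on C2 at the reactant end of the path to a charge of -0.37 e on C2 at the transition state.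

Where does all this place the saddle point along the path? The blind forecast that the transition state would be early holds: this is an early transition state.

That leaves the energies. You need the convention beforehand: energies are given in electronic energy at ωB97M-V/def2-TZVP//B3LYP-D3(BJ)/def2-SVP in the gas phase, unless something else is named, and a barrier is counted from the minimum at the reactant end of the path. Between the open chain and the ring the calculation finds a -43.1 kcal/mol reaction energy in electronic energy between the minima at the two ends of the path at ωB97M-V/def2-TZVP//B3LYP-D3(BJ)/def2-SVP in the gas phase. How high is the climb? The closure comes with a barrier of 12.6 kcal/mol in electronic energy above the minimum at the reactant end of the path at ωB97M-V/def2-TZVP//B3LYP-D3(BJ)/def2-SVP in the gas phase. As for the height, the blind forecast of 8.0 kcal/mol for the barrier in electronic energy above the minimum at the reactant end of the path at ωB97M-V/def2-TZVP//B3LYP-D3(BJ)/def2-SVP in the gas phase came out 4.6 kcal/mol too low.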